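In the reaction `CC(C)[C:3](C)=[C:9]=O.C1CC1[CH:5]=[O:6]>>CC(C)[C@@:3]1(C)[C:9](=O)[O:6][C@H:5]1C1CC1`, C3-C5 and C9-O6 are the two bonds that form. The step drawn here, read from left to right, is a [2+2] cycloaddition of a ketene with a carbonyl compound to a beta-lactone. On the left stands the ketene `CC(C)[C:3](C)=[C:9]=O`, a chain of C3, C9 and an oxygen joined by two double bonds. C3 carries a methyl group and an isopropyl group. Beside it stands the aldehyde `C1CC1[CH:5]=[O:6]`, cyclopropanecarbaldehyde, in which C5 carries one hydrogen and a cyclopropyl group and is double-bonded to O6. On the right stands the single molecule `CC(C)[C@@:3]1(C)[C:9](=O)[O:6][C@H:5]1C1CC1`, which holds a four-membered ring. The atoms of that ring are C3, C9, O6 and C5, in that sequence. C3-C9 drops to a single bond, and C5-O6 drops to a single bond. C9 is now a carbonyl carbon, bonded to its outer oxygen by a double bond and to O6 by a single one. C3 and C5 are stereocentres in the product, each drawn with a defined configuration; C3 has four carbon neighbours, and C5 has two carbon neighbours, O6 and a hydrogen. Reaction energies are differences between the separate, relaxed molecules of the two sides; electronic energies in the gas phase are used throughout; one set of geometries, optimised at B3LYP-D3(BJ)/def2-SVP, serves both levels. At B3LYP/def2-SVP this step's reaction energy is -23.4 kcal/mol; at B3LYP-D3(BJ)/def2-SVP it is -31.4 kcal/mol: a shift of -8.0 kcal/mol. In this class, with 383 steps counted, the same change of level shifts the reaction energy by -5.6 kcal/mol in the median, by -7.2 kcal/mol to -4.3 kcal/mol in eight of ten; among those counted, this step lies under that span. For a further step of this class, take 5.6 kcal/mol off its reaction energy at B3LYP/def2-SVP to estimate the one at B3LYP-D3(BJ)/def2-SVP, with a margin of 1.6 kcal/mol, as far as that span reaches from the median; the margin tells how well the one level can stand in for the other in this class, not how accurate either is. For this step the rule yields -23.4 kcal/mol less 5.6 kcal/mol, that is -29.0 kcal/mol, where B3LYP-D3(BJ)/def2-SVP gives -31.4 kcal/mol, 2.4 kcal/mol away, outside the margin.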